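What sits on the reacting atoms of `CO/[CH:7]=[CH:5]/COC/[CH:8]=[C:1](\C)[CH:3]=[CH2:9]`? C7 carries a methoxy group and C1 carries a methyl group. C8 and C5 are tied to each other through a chain of methylene, ether oxygen and methylene. C3 and C9 carry no substituent. The whole step is drawn as `CO/[CH:7]=[CH:5]/COC/[CH:8]=[C:1](\C)[CH:3]=[CH2:9]>>CO[C@H:7]1[CH2:9][CH:3]=[C:1](C)[C@@H:8]2COC[C@@H:5]21`. As drawn, from left to right, this step is an intramolecular Diels-Alder reaction. C9-C7 and C8-C5 are the new bonds. C3-C1 rises to a double bond, while C9-C3, C1-C8 and C7-C5 each drop to a single bond. The product has a six-membered ring fused to a five-membered ring that holds the ether oxygen.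

How high should the climb be, and how much energy should come back? The forecaster reasoned that the methoxy group would enrich the C7-C5 double bond. It reasoned that the plain diene would offer no strong donor-acceptor pairing to lower the barrier. The forecaster thought that the reaction would rely on the advantage of being intramolecular. The forecaster judged that the short tether would add a modest penalty at the saddle point. A barrier typical of an unactivated intramolecular case would then be expected. Two pi bonds would be traded for two sigma bonds, so the reaction should be strongly exothermic. The forecaster reasoned that lost diene conjugation and the new fused bicycle would reduce that release slightly.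

What does the calculation say about the climb? Here the level is ωB97M-V/def2-TZVP//B3LYP-D3(BJ)/def2-SVP in the gas phase, energies are told in electronic energy and a barrier is measured from the reactant at its lowest located minimum, save where something else is named. The saddle point stands at a barrier of 32.5 kcal/mol in electronic energy above the reactant at its lowest located minimum at ωB97M-V/def2-TZVP//B3LYP-D3(BJ)/def2-SVP in the gas phase. The blind forecast of 24.0 kcal/mol for the barrier in electronic energy above the reactant at its lowest located minimum at ωB97M-V/def2-TZVP//B3LYP-D3(BJ)/def2-SVP in the gas phase was 8.5 kcal/mol too low.

Which other kinds of energy can be placed beside this one? Zero-point energy is the vibrational energy that a molecule keeps even at absolute zero. With that term the saddle point stands at a barrier of 32.0 kcal/mol in electronic energy with zero-point energy above the reactant at its lowest located minimum at ωB97M-V/def2-TZVP//B3LYP-D3(BJ)/def2-SVP in the gas phase. Enthalpy gives a barrier of 31.1 kcal/mol in enthalpy above the reactant at its lowest located minimum at ωB97M-V/def2-TZVP//B3LYP-D3(BJ)/def2-SVP in the gas phase. Free energy gives a barrier of 34.3 kcal/mol in free energy (harmonic, 1 atm) above the reactant at its lowest located minimum at ωB97M-V/def2-TZVP//B3LYP-D3(BJ)/def2-SVP in the gas phase. Another treatment of the low modes brings a barrier of 33.3 kcal/mol in free energy (low modes after Grimme, 1 atm) above the reactant at its lowest located minimum at ωB97M-V/def2-TZVP//B3LYP-D3(BJ)/def2-SVP in the gas phase. The other standard state brings a barrier of 34.3 kcal/mol in free energy (harmonic, 1 M) above the reactant at its lowest located minimum at ωB97M-V/def2-TZVP//B3LYP-D3(BJ)/def2-SVP in the gas phase and a barrier of 33.3 kcal/mol in free energy (low modes after Grimme, 1 M) above the reactant at its lowest located minimum at ωB97M-V/def2-TZVP//B3LYP-D3(BJ)/def2-SVP in the gas phase.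

From where does the count start? Every value so far starts at the reactant in its lowest minimum. The minimum at the reactant end of the path is a starting point of its own. Counted from there, the saddle point stands at a barrier of 26.3 kcal/mol in electronic energy above the minimum at the reactant end of the path at ωB97M-V/def2-TZVP//B3LYP-D3(BJ)/def2-SVP in the gas phase.

Where does the step lead? The step has a -44.1 kcal/mol reaction energy in electronic energy between the minima at the two ends of the path at ωB97M-V/def2-TZVP//B3LYP-D3(BJ)/def2-SVP in the gas phase. The same path also has a -40.4 kcal/mol reaction energy in electronic energy between the minima at the two ends of the path at B3LYP-D3(BJ)/def2-SVP in the gas phase. Another pairing of minima has a -37.9 kcal/mol reaction energy in electronic energy between the reactant and the product, each at its lowest located minimum at ωB97M-V/def2-TZVP//B3LYP-D3(BJ)/def2-SVP in the gas phase. The blind forecast of -38.0 kcal/mol for the reaction energy in electronic energy between the reactant and the product, each at its lowest located minimum at ωB97M-V/def2-TZVP//B3LYP-D3(BJ)/def2-SVP in the gas phase was 0.1 kcal/mol too low, which counts as a hit.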